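The tert-butyl member is drawn as `CC[O:7][C@:9]1(CC(C)(C)C)[N:4]=[N:8]1>>CC[O:7][C:9]CC(C)(C)C.[N:4]#[N:8]`, and the methoxymethyl member as `CC[O:7][C@@:9]1(CCOC)[N:4]=[N:8]1>>CC[O:7][C:9]CCOC.[N:4]#[N:8]`. Each of the two reactions drawn here, read from left to right, is a loss of dinitrogen from a diazirine to a carbene.

The single change between the two structures lies in one group: the tert-butyl member carries a tert-butyl group where the methoxymethyl member carries a methoxymethyl group. The tert-butyl group is a carbon bearing three methyl groups; the methoxymethyl group is a methylene carbon bearing a methoxy group. Each reactant contains a three-membered ring of one carbon and two nitrogens, C9, N4 and N8, with a double bond between N4 and N8. Outside the ring, C9 bears two substituents: an ethoxy group, bonded through its oxygen O7, and a methylene group. The changed group is bonded to that methylene carbon. The methylene is next to C9, and the changed group lies one atom beyond it, not on a ring atom but on an atom next to one. In both reactions the same two bonds break, C9-N4 and C9-N8, and the ring opens. No new bond is drawn between two atoms, and N4-N8 rises to a triple bond. Each reaction gives two products: dinitrogen, made up of N4 and N8, and a carbene with its centre at C9. That carbon retains the ethoxy group and the methylene, with the changed group still in place.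

For either member a barrier is the height above the reactant at its lowest located minimum; every barrier below is computed at B3LYP-D3(BJ)/def2-SVP in the gas phase; a gap is called only where it is larger than 1.0 kcal/mol; each structure is optimised at B3LYP-D3(BJ)/def2-SVP, and the harmonic frequencies are computed on it at the same level; the free energies are for 298.15 K, each molecule taken as an ideal gas at 1 atm. In electronic energy one finds a barrier of 27.5 kcal/mol for the tert-butyl member and of 28.7 kcal/mol for the methoxymethyl member: the tert-butyl member has the lower barrier, by 1.2 kcal/mol. For the tert-butyl member the barrier in free energy is 26.4 kcal/mol, for the methoxymethyl member it is 27.3 kcal/mol, a gap of 0.9 kcal/mol: too close to call. Between electronic energy and free energy the two barriers move by -1.1 kcal/mol (the tert-butyl member) and -1.4 kcal/mol (the methoxymethyl member); the gap, the methoxymethyl member's barrier less the tert-butyl member's, goes from +1.2 kcal/mol to +0.9 kcal/mol: a move of 0.3 kcal/mol. Across 102 counted pairs of 78 reactions in this class, the same change of the kind of energy moves a barrier by 2.3 kcal/mol in the median and a pair's gap by 0.5 kcal/mol, sizes without sign; eight of ten gaps move by 1.2 kcal/mol or less; the order that is called in electronic energy, in 60 pairs, stands in free energy in 50, is turned round in none and is too close to call in 10; the count takes in this pair too. For a further pair of this class, the gap in free energy is estimated as the gap in electronic energy, plus or minus 1.2 kcal/mol in eight cases of ten; a barrier by itself moves by 2.3 kcal/mol in the median, at least twice as far as a gap (0.5 kcal/mol); how true the harmonic treatment is lies outside these numbers. Here the gap moves by 0.3 kcal/mol, which is within the allowance of 1.2 kcal/mol; the order of the two is called in electronic energy and too close to call in free energy.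

How often such an estimate holds was counted on some computed cases of the class; for further cases it may hold less often.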